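Start at the reactant end, with the two molecules as drawn: `c1n[c:3](C2CC2)[n:4][n:9][cH:1]1.CC(C)(Br)[C:7]#[CH:5]>>CC(C)(Br)[c:7]1[cH:1]cn[c:3](C2CC2)[cH:5]1.[N:4]#[N:9]`. The six-membered ring of `[cH:1]1cn[c:3](C2CC2)[n:4][n:9]1` holds three nitrogens and three carbons. C3 carries the cyclopropyl group and stands between N4 and a further ring nitrogen, N4 is bonded to N9, and N9 to C1, which carries a hydrogen. In `[CH:5]#[C:7]C(C)(C)Br` the triple bond joins C7 and C5: C5 carries a hydrogen, and C7 carries a carbon with two methyl groups and a bromine. Compare the two sides of the arrow. Two bonds must form, C1-C7 and C3-C5, and two must break, C1-N9 and N4-C3. N4 and N9 leave the ring as dinitrogen, and C7 and C5 take their places in a new six-membered ring.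

The step drawn here, read from left to right, is a Diels-Alder reaction of a triazine or pyridazine with an alkyne in which dinitrogen leaves in the same kinetic step. From the saddle point the path followed at this level leads down to the aromatic ring and dinitrogen and passes the bicyclic adduct's geometry without stopping at a minimum.

A sceptic tests each of these four bonds in turn. The bond orders are of Wiberg's kind, in the IAO basis and the charges are IAO charges. Take C1 and C3, the two ring carbons that gain a new partner. Do C1-C7 and C3-C5 truly move as a pair? Along the path C3-C5 and C1-C7 change together. And at the saddle point, does either of them stand ahead? At the transition state, C3-C5 and C1-C7 are about equally far along.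

Energies come next. Energies are given in electronic energy at B3LYP-D3(BJ)/def2-SVP in the gas phase and a barrier is counted from the complex of the two partners, unless something else is named. Where on the way does that saddle point lie? The transition state lies at 14% of the stretch of the path in which the bonds change. What are C1-C7, C3-C5, C1-N9 and N4-C3 like at that place? Once 14% of the stretch of the path in which the bonds change lies behind, the electronic energy at B3LYP-D3(BJ)/def2-SVP in the gas phase has come to 27.2 kcal/mol above the complex of the two partners; C1-C7 measures 2.17 Å (bond order 0.35), C3-C5 measures 2.16 Å (0.35), C1-N9 measures 1.38 Å (1.26), N4-C3 measures 1.39 Å (1.20). How high does that saddle point stand? The calculation gives a 27.2 kcal/mol barrier at B3LYP-D3(BJ)/def2-SVP in the gas phase, in electronic energy, above the complex of the two partners. Right beside it stands a 27.9 kcal/mol barrier at ωB97M-V/def2-TZVP//B3LYP-D3(BJ)/def2-SVP in the gas phase, in electronic energy, above the complex of the two partners. Is such a transition state early or late? Early or late is judged here by the bond orders: on average the four forming and breaking bonds have come 20% of their way at the transition state (early under 40%, late over 60%), which makes it early; the place on the way, in per cent of the stretch, is a second measure.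

Now test the bonds that must break. At the saddle point, does C1-N9 stand apart from N4-C3? C1-N9 and N4-C3 are about equally far along at the transition state. Does C1-N9 wait on C1-C7? Along the path C1-C7 changes before C1-N9. Does N4-C3 wait on C3-C5? Along the path N4-C3 lags behind C3-C5. At which place does C1-N9 reach the middle of its change? C1-N9 is half changed at 71% of the stretch of the path in which the bonds change. And N4-C3? N4-C3 is half changed at 71% of that stretch. The path runs in two stages through a single transition state, with no minimum between them.

What remains of C1-N9 and N4-C3 further along? Once 98% of the stretch of the path in which the bonds change lies behind, the electronic energy at B3LYP-D3(BJ)/def2-SVP in the gas phase has come to 60.1 kcal/mol below the complex of the two partners; C1-C7 measures 1.41 Å (bond order 1.31), C3-C5 measures 1.42 Å (1.28), C1-N9 measures 2.32 Å (0.09), N4-C3 measures 2.30 Å (0.09). At 98% of that stretch the path is not yet at its end: the energy there lies 32.9 kcal/mol above the minimum at the product end of the path. For the step as drawn, the calculation arrives at a -93.0 kcal/mol reaction energy at B3LYP-D3(BJ)/def2-SVP in the gas phase, in electronic energy, between the minima at the two ends of the path.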